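Which atoms make up the ring in which the bonds change? The drawing has to answer that: `c1csc(/[CH:3]=[CH:2]/[CH:9]=[CH2:4])c1.COC(=O)C[CH:6]=[O:7]>>COC(=O)C[C@@H:6]1[C@@H:3](c2cccs2)[CH:2]=[CH:9][CH2:4][O:7]1`. Take C3, C2, C9 and C4 from the chain of `[CH2:4]=[CH:9]/[CH:2]=[CH:3]/c1cccs1`, where C3 carries the thiophene ring and C4 is the methylene end. Take C6 and O7 from the aldehyde group of `COC(=O)C[CH:6]=[O:7]`, where C6 carries a methylene group leading to the ester group. At the saddle point these reacting atoms form a ring of six atoms, and the transition state is exo.

The step drawn here, read from left to right, is a hetero-Diels-Alder reaction of a diene with a heterodienophile.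

What must change? C3-C6 forms and C4-O7 forms. C3-C2, C9-C4 and C6-O7 each drop to a single bond, and C2-C9 rises to a double bond.

The saddle point and the minima on both sides were optimised at B3LYP-D3(BJ)/def2-SVP, and each other level named here is a single point on those geometries. Two questions stay open. How high is the barrier, and what separates the two sides in energy? A careful reader also asks how far each answer depends on the level.

Energies are given in electronic energy at B3LYP-D3(BJ)/def2-SVP in the gas phase and a barrier is counted from the separated molecules, unless something else is named. The optimised structures give a barrier of 16.7 kcal/mol in electronic energy above the separated molecules at B3LYP-D3(BJ)/def2-SVP in the gas phase. Between the two sides the calculation finds a reaction energy that comes to -24.2 kcal/mol in electronic energy between the separate, relaxed molecules of the two sides at B3LYP-D3(BJ)/def2-SVP in the gas phase.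

What happens at the next level to be tested? There the saddle point stands at a barrier of 28.1 kcal/mol in electronic energy above the separated molecules at B3LYP/def2-SVP//B3LYP-D3(BJ)/def2-SVP in the gas phase. Going from B3LYP-D3(BJ)/def2-SVP to B3LYP/def2-SVP//B3LYP-D3(BJ)/def2-SVP, in electronic energy in the gas phase, raises the barrier, counted from the separated molecules, by 11.4 kcal/mol. The two sides are then separated by a reaction energy that comes to -12.0 kcal/mol in electronic energy between the separate, relaxed molecules of the two sides at B3LYP/def2-SVP//B3LYP-D3(BJ)/def2-SVP in the gas phase.

Another functional has to be checked in the same basis set. It yields a barrier of 14.8 kcal/mol in electronic energy above the separated molecules at PBE0-D3(BJ)/def2-SVP//B3LYP-D3(BJ)/def2-SVP in the gas phase. Going from B3LYP-D3(BJ)/def2-SVP to PBE0-D3(BJ)/def2-SVP//B3LYP-D3(BJ)/def2-SVP, in electronic energy in the gas phase, lowers the barrier, counted from the separated molecules, by 1.9 kcal/mol. For the two sides this level brings a reaction energy that comes to -32.4 kcal/mol in electronic energy between the separate, relaxed molecules of the two sides at PBE0-D3(BJ)/def2-SVP//B3LYP-D3(BJ)/def2-SVP in the gas phase.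

Next come two single points that share a functional and differ in basis set. The former yields a barrier of 21.5 kcal/mol in electronic energy above the separated molecules at M06-2X/6-311+G(d,p)//B3LYP-D3(BJ)/def2-SVP in the gas phase. Going from B3LYP-D3(BJ)/def2-SVP to M06-2X/6-311+G(d,p)//B3LYP-D3(BJ)/def2-SVP, in electronic energy in the gas phase, raises the barrier, counted from the separated molecules, by 4.8 kcal/mol. Its figure for the two sides is a reaction energy that comes to -27.6 kcal/mol in electronic energy between the separate, relaxed molecules of the two sides at M06-2X/6-311+G(d,p)//B3LYP-D3(BJ)/def2-SVP in the gas phase.

What does the other basis set bring? The answer is a barrier of 23.4 kcal/mol in electronic energy above the separated molecules at M06-2X/def2-TZVP//B3LYP-D3(BJ)/def2-SVP in the gas phase. Going from B3LYP-D3(BJ)/def2-SVP to M06-2X/def2-TZVP//B3LYP-D3(BJ)/def2-SVP, in electronic energy in the gas phase, raises the barrier, counted from the separated molecules, by 6.7 kcal/mol. The two sides stand apart by a reaction energy that comes to -25.5 kcal/mol in electronic energy between the separate, relaxed molecules of the two sides at M06-2X/def2-TZVP//B3LYP-D3(BJ)/def2-SVP in the gas phase.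

One functional remains to be examined, in that same basis set. It gives a barrier of 22.9 kcal/mol in electronic energy above the separated molecules at ωB97M-V/def2-TZVP//B3LYP-D3(BJ)/def2-SVP in the gas phase. For the two sides it brings a reaction energy that comes to -26.7 kcal/mol in electronic energy between the separate, relaxed molecules of the two sides at ωB97M-V/def2-TZVP//B3LYP-D3(BJ)/def2-SVP in the gas phase. Going from B3LYP-D3(BJ)/def2-SVP to ωB97M-V/def2-TZVP//B3LYP-D3(BJ)/def2-SVP, in electronic energy in the gas phase, raises the barrier, counted from the separated molecules, by 6.2 kcal/mol.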